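Notes to self, the step as drawn: `COC(=O)[C@@:8]12C[C@@H](CC#N)[C@@H:4]([CH:1]=[CH:6]1)[O:7][C:3]2=O>>COC(=O)[C:8]1=[CH:6][CH:1]=[CH:4][C@H](CC#N)C1.O=[C:3]=[O:7]`.

First impression on seeing these structures: the forecaster pictured the lactone bridge leaving as carbon dioxide, while the remaining six-membered ring would become a cyclohexadiene with the ester group on one of its new alkene carbons. As drawn, from left to right, this step is a retro-Diels-Alder loss of carbon dioxide from the bicyclic adduct of a 2-pyrone and an alkene.

Reading the drawing slowly. C8 is a quaternary bridgehead carrying the ester group, and C4 is the other bridgehead. Three two-atom bridges link them: the alkene C6 and C1, the lactone atoms C3 and O7, and a methylene joined to the saturated carbon that bears the side chain with the cyano group. C3 is the lactone carbonyl carbon, bonded to C8 and O7. Two bonds break, C8-C3 and C4-O7. C8-C6 rises to a double bond, C1-C4 rises to a double bond, and C6-C1 drops to a single bond. O7-C3 rises to a double bond in the carbon dioxide that leaves. On the product side the diene runs through C8, C6, C1 and C4, C8 keeps the ester group, and the side chain stays on its saturated carbon.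

Now the forecaster's reasoning on lengths. It reasoned that breaking C8-C3 would develop a carbon centre stabilised by conjugation with the ester group and by the incipient double bond to C6. It expected C4-O7 to lag, because that oxygen would stay on the carbon dioxide fragment. The forecaster concluded that C8-C3 would end up clearly longer than C4-O7 at the transition state. Both bonds should be stretched well beyond their equilibrium lengths and neither should be fully broken.

On position, the forecaster judged the electronic reaction energy to be only modestly favourable, so the transition state should sit roughly midway. On height, the forecaster argued that two strong sigma bonds would have to stretch before the pi stabilization of the diene and of carbon dioxide could be gained. Opening the bicyclic frame and the ester conjugation should lower the barrier somewhat.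

Three things to check, then: the two lengths, the position of the saddle point, its height.

Lengths come straight from the geometry. For the carbon-carbon bond the calculation has C8-C3 at 1.54 Å at the reactant end of the path and C8-C3 at 1.83 Å at the transition state. The forecast of 2.25 Å for C8-C3 is 0.42 Å longer than the calculated value. On the carbon-oxygen side, the optimised path has C4-O7 at 1.45 Å at the reactant end of the path and C4-O7 at 2.11 Å at the transition state. The forecast of 2.05 Å for C4-O7 is 0.06 Å shorter than the calculated value and counts as a hit. But the forecast that C4-O7 would lag and C8-C3 would be clearly longer does not hold: C4-O7 is the longer and more stretched bond.

This saddle point is the s-trans one, with the oxygen of the non-reacting carbonyl group on C8 on the side of its bond to C8 away from the forming double bond C8-C6. It carries a single imaginary frequency of 553i cm-1, and of the stretching of the two breaking bonds in the imaginary mode, C8-C3 makes up 66%. Over the whole path, the path runs in one stage.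

How far along is it? For the measures used here, the charges are IAO charges and the bond orders are of Wiberg's kind, in the IAO basis, at B3LYP-D3(BJ)/def2-SVP. The two breaking bonds carry a bond order of 0.55 for C8-C3 at the transition state and a bond order of 0.30 for C4-O7. Around the ring there is a bond order of 1.24 for C8-C6, a bond order of 1.41 for C1-C4 and a bond order of 1.47 for C6-C1. The leaving fragment shows a bond order of 1.51 for O7-C3. On the oxygen that leaves, the calculation has O7 with a charge of -0.33 e at the reactant end of the path and O7 with a charge of -0.43 e at the transition state. The carbon beside it shows C3 with a charge of 0.52 e at the reactant end of the path and C3 with a charge of 0.53 e at the transition state. C8-C3 stands at 40% of its change in bond order, and C4-O7 stands at 67% of its change in bond order. The two breaking bonds have made 53% of their change in bond order on average. The blind forecast that the transition state would be central holds: the saddle point is central.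

Last, the energies. The level is ωB97M-V/def2-TZVP//B3LYP-D3(BJ)/def2-SVP in the gas phase and the energies are given in electronic energy, unless something else is named; a barrier is counted from the reactant at its lowest located minimum. Between the two sides of the drawing the calculation places a reaction energy of -7.4 kcal/mol in electronic energy between the separate, relaxed molecules of the two sides at ωB97M-V/def2-TZVP//B3LYP-D3(BJ)/def2-SVP in the gas phase. The climb itself comes out as a 36.7 kcal/mol barrier in electronic energy above the reactant at its lowest located minimum at ωB97M-V/def2-TZVP//B3LYP-D3(BJ)/def2-SVP in the gas phase. The blind forecast of 31.0 kcal/mol for the barrier in electronic energy above the reactant at its lowest located minimum at ωB97M-V/def2-TZVP//B3LYP-D3(BJ)/def2-SVP in the gas phase lies 5.7 kcal/mol under the calculated value.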